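As drawn, the reactant `CC(C)(C)[S@:5](=[O:8])[S:6][CH2:7]c1cc(F)cc(F)c1` has a sulfinyl sulfur, S5, that bears a tert-butyl group and the oxygen O8 and is joined to a second sulfur, S6. S6 is bonded to the carbon C7, which carries the hydrogen H7 and the varied group, here 3,5-difluorophenyl. The partner `CC(C)(C)[S@@:5](=[O:8])[S:6][CH2:7]C1CC1` has cyclopropyl on C7 instead. The reaction of the first member is `CC(C)(C)[S@:5](=[O:8])[S:6][CH2:7]c1cc(F)cc(F)c1>>CC(C)(C)[S:5][OH:8].Fc1cc(F)cc([CH:7]=[S:6])c1`: H7-O8 forms, while H7-C7 and S6-S5 break. In the products, C7-S6 rises to a double bond and S5-O8 drops to a single bond. The varied group sits directly on a reacting atom: C7 gives up H7 and ends doubly bonded to S6.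

From the structures, the forecaster expected H7 to move to O8 largely as a proton, with some negative charge gathering on C7. The forecaster reasoned that the 3,5-difluorophenyl ring would conjugate with the developing carbon-sulfur double bond. Its two fluorine atoms were expected to pull electron density out of the ring and make that hydrogen easier to remove. The cyclopropyl group was thought to be a weak donor that would not acidify the hydrogen. The forecaster concluded that the aryl member would have the lower barrier, and that the acidifying and conjugating ring would open a gap between the two.

Energies are given in electronic energy at ωB97M-V/def2-TZVP//B3LYP-D3(BJ)/def2-SVP in the gas phase and a barrier is counted from the reactant at its lowest located minimum, unless something else is named. Now the two barriers. The blind forecast that the 3,5-difluorophenyl member would have the lower barrier holds: the barrier in electronic energy above the reactant at its lowest located minimum at ωB97M-V/def2-TZVP//B3LYP-D3(BJ)/def2-SVP in the gas phase for the 3,5-difluorophenyl member, 23.9 kcal/mol, is lower than that for the cyclopropyl member, 28.4 kcal/mol. Set side by side, the barrier in electronic energy above the reactant at its lowest located minimum at ωB97M-V/def2-TZVP//B3LYP-D3(BJ)/def2-SVP in the gas phase of the cyclopropyl member lies 4.5 kcal/mol above that of the 3,5-difluorophenyl member. On the size of that gap, the blind forecast of 3.5 kcal/mol for the gap by which the 3,5-difluorophenyl member would lie below the other, both barriers taken in electronic energy above the reactant at its lowest located minimum at ωB97M-V/def2-TZVP//B3LYP-D3(BJ)/def2-SVP in the gas phase, came out 1.0 kcal/mol too small, which counts as a hit.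

At the transition state of each member, the reacting atoms form a ring of five atoms. The group stands on C7. The bonds that touch H7 come next. Bond orders are Wiberg bond orders in the IAO basis, at B3LYP-D3(BJ)/def2-SVP. At the transition state of the 3,5-difluorophenyl member, H7-C7 and H7-O8 are about equally far along, and H7-C7 and H7-O8 are about equally far along at the transition state of the cyclopropyl member. S6-S5 is the remaining bond drawn as breaking. The two members are about the same in the mean share of their change in bond order that the three forming and breaking bonds have made, the share of its change in bond order that H7-O8 has made, the share of its change in bond order that H7-C7 has made, the share of its change in bond order that S6-S5 has made and the synchronicity, all at the transition state. Along the path, the transition state is central in both members.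

The step ends in two separate molecules: `CC(C)(C)SO` in both members, with `Fc1cc(F)cc(C=S)c1` in one and `S=CC1CC1` in the other. The reaction energy in electronic energy between the separate, relaxed molecules of the two sides at ωB97M-V/def2-TZVP//B3LYP-D3(BJ)/def2-SVP in the gas phase for the 3,5-difluorophenyl member, 19.6 kcal/mol, is higher than that for the cyclopropyl member, 18.5 kcal/mol. The geometries have their own energies as well. The barrier in electronic energy above the reactant at its lowest located minimum at B3LYP-D3(BJ)/def2-SVP in the gas phase for the 3,5-difluorophenyl member, 14.5 kcal/mol, is lower than that for the cyclopropyl member, 18.6 kcal/mol.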